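The first thought on seeing `C/[N:6]=[CH:2]/[O:9][c:7]1ncc(Cc2ccccc2)cn1>>C[N:6]([CH:2]=[O:9])[c:7]1ncc(Cc2ccccc2)cn1` is of one ring carbon. That carbon is C7, which stands between the two ring nitrogens of a pyrimidine whose opposite position bears a benzyl group. On the left, C7 carries O9, O9 is joined to C2, and C2 is double-bonded to N6, which bears a methyl group. On the right, C7 carries N6, and O9 is the carbonyl oxygen on C2. At C7, the bond C7-N6 forms and the bond C7-O9 breaks. In the same step O9-C2 rises to a double bond and C2-N6 drops to a single bond. As drawn, from left to right, this step is a Chapman rearrangement.

The forecaster reasoned that the imine nitrogen N6 would act as an internal nucleophile at the ring carbon bearing oxygen. The forecaster pictured N6, C2, O9 and C7 all bound together in one cyclic arrangement at the transition state. The forecaster argued that the two ring nitrogens beside C7 made the ring poor in electrons and ready to accept that attack. To the forecaster, the ring would also take up the negative charge developing during the substitution. That help should bring the barrier under what a plain phenyl ester would need, but the cyclic arrangement and the partial disruption of the ring at C7 should keep it from being small. The forecaster expected a concerted, roughly synchronous displacement at C7, with C7-N6 and C7-O9 both stretched at the transition state and C7-N6 slightly the longer. The forecaster inferred a value for the barrier from this balance, and it expected the transition state to lie centrally between reactant and product in bond-order terms.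

Geometry comes first. The optimised structures have C7-N6 measuring 1.40 Å at the product end of the path and C7-N6 measuring 1.79 Å at the transition state. The forecast of 1.97 Å for C7-N6 came out 0.18 Å too long. On the oxygen side, the computed structures show C7-O9 measuring 1.37 Å at the reactant end of the path and C7-O9 measuring 1.66 Å at the transition state. The forecast of 1.90 Å for C7-O9 came out 0.24 Å too long.

Energies come next. Unless something else is named, barriers are counted from the minimum at the reactant end of the path and given in electronic energy, in the gas phase, at PBE0-D3(BJ)/def2-SVP//B3LYP-D3(BJ)/def2-SVP. The step as drawn comes with a reaction energy of -20.8 kcal/mol in electronic energy between the minima at the two ends of the path at PBE0-D3(BJ)/def2-SVP//B3LYP-D3(BJ)/def2-SVP in the gas phase. Two continuum media then test the climb. Going from the gas phase to the SMD (solvation model based on density) continuum model of acetonitrile at B3LYP-D3(BJ)/def2-SVP, in electronic energy, lowers the barrier, counted from the reactant at its lowest located minimum, by 1.8 kcal/mol. Going from the gas phase to a conductor-like polarizable continuum model of toluene at B3LYP-D3(BJ)/def2-SVP, in electronic energy, moves the barrier, counted from the reactant at its lowest located minimum, by 0.8 kcal/mol: the two values count as about the same. The remaining question on energy is the height of the barrier itself. Keeping the structures of the saddle point and of the minima on both sides as B3LYP-D3(BJ)/def2-SVP gave them, the barrier in electronic energy above the minimum at the reactant end of the path in the gas phase is 34.9 kcal/mol at B3LYP-D3(BJ)/def2-SVP, 35.5 kcal/mol at B3LYP-D3(BJ)/6-31G(d), 35.7 kcal/mol at ωB97X-D/6-311+G(d,p), 35.3 kcal/mol at ωB97X-D/def2-SVP and 32.8 kcal/mol at PBE0-D3(BJ)/def2-SVP. The blind forecast of 32.0 kcal/mol for the barrier in electronic energy above the minimum at the reactant end of the path at PBE0-D3(BJ)/def2-SVP//B3LYP-D3(BJ)/def2-SVP in the gas phase came out 0.8 kcal/mol too low, which counts as a hit.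

The look of the transition state remains. Bond orders are Wiberg bond orders in the IAO basis and charges are IAO charges, at B3LYP-D3(BJ)/def2-SVP. The ring carbon shows a charge of 0.43 e on C7 at the reactant end of the path beside a charge of 0.44 e on C7 at the transition state. The oxygen shows a charge of -0.31 e on O9 at the reactant end of the path beside a charge of -0.37 e on O9 at the transition state. The imine nitrogen shows a charge of -0.31 e on N6 at the reactant end of the path beside a charge of -0.20 e on N6 at the transition state. The two bonds at the ring carbon have a bond order of 0.51 for C7-N6 and a bond order of 0.58 for C7-O9. The formyl carbon C2 has a bond order of 1.29 for O9-C2 and a bond order of 1.60 for C2-N6. How far have the bonds come? C7-N6 stands at 47% of its change in bond order, and C7-O9 stands at 40% of its change in bond order. On average the two forming and breaking bonds stand at 44% of their change in bond order. The blind forecast that the transition state would be central holds: the transition state is central.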